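For the step `C[C:2](=[CH2:7])[CH:5]=[O:9].CCO[CH:3]=[CH2:6]>>CCO[C@@H:3]1[O:9][CH:5]=[C:2](C)[CH2:7][CH2:6]1`, what barrier does each level of theory give on a single set of optimised structures, and how far does each stand from the barrier at the level of those structures?

The bonds change in a ring of six reacting atoms at the saddle point: C7, C2, C5, O9, C3 and C6. This saddle point is the exo one, with ethoxy as the reference group. As drawn, from left to right, this step is a hetero-Diels-Alder reaction of a heterodiene with an alkene. In `[CH2:7]=[C:2](C)[CH:5]=[O:9]` the methylene carbon C7 is double-bonded to C2, which carries the methyl group, and C2 is joined to C5, which is double-bonded to O9. In `[CH2:6]=[CH:3]OCC` C3 carries the ethoxy group and a double bond to the methylene carbon C6. Two bonds form: C7-C6 and O9-C3. C7-C2 drops to a single bond, C5-O9 drops to a single bond, C6-C3 drops to a single bond and C2-C5 rises to a double bond. The product `CCO[C@H:3]1[CH2:6][CH2:7][C:2](C)=[CH:5][O:9]1` keeps the ethoxy group on C3 and the methyl group on C2.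

The saddle point and the minima on both sides were optimised at B3LYP-D3(BJ)/def2-SVP. Every other level here is a single point on those geometries. How high does the saddle point lie at the level of its own geometry? What does each single-point level give for it, and for the reaction energy? By how much does each barrier differ from the first one?

Energies are given in electronic energy at B3LYP-D3(BJ)/def2-SVP in the gas phase and a barrier is counted from the separated molecules, unless something else is named. The calculation gives the step a 14.1 kcal/mol barrier in electronic energy above the separated molecules at B3LYP-D3(BJ)/def2-SVP in the gas phase. The first single point gives a 15.9 kcal/mol barrier in electronic energy above the separated molecules at PBE0-D3(BJ)/def2-TZVP//B3LYP-D3(BJ)/def2-SVP in the gas phase. The second keeps the basis set, changes the functional and gives a 22.2 kcal/mol barrier in electronic energy above the separated molecules at ωB97M-V/def2-TZVP//B3LYP-D3(BJ)/def2-SVP in the gas phase. The last two single points share one functional and differ in basis set. The first of them gives an 18.2 kcal/mol barrier in electronic energy above the separated molecules at ωB97X-D/def2-SVP//B3LYP-D3(BJ)/def2-SVP in the gas phase. The second of them gives a 20.6 kcal/mol barrier in electronic energy above the separated molecules at ωB97X-D/6-311+G(d,p)//B3LYP-D3(BJ)/def2-SVP in the gas phase.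

Now the reaction energies, level by level. The level of the geometries yields a reaction energy of -33.3 kcal/mol in electronic energy between the separate, relaxed molecules of the two sides at B3LYP-D3(BJ)/def2-SVP in the gas phase. The single points, in the order used for the barriers, begin with a reaction energy of -36.1 kcal/mol in electronic energy between the separate, relaxed molecules of the two sides at PBE0-D3(BJ)/def2-TZVP//B3LYP-D3(BJ)/def2-SVP in the gas phase. Next comes a reaction energy of -33.0 kcal/mol in electronic energy between the separate, relaxed molecules of the two sides at ωB97M-V/def2-TZVP//B3LYP-D3(BJ)/def2-SVP in the gas phase. The third single point yields a reaction energy of -38.6 kcal/mol in electronic energy between the separate, relaxed molecules of the two sides at ωB97X-D/def2-SVP//B3LYP-D3(BJ)/def2-SVP in the gas phase. The fourth yields a reaction energy of -32.1 kcal/mol in electronic energy between the separate, relaxed molecules of the two sides at ωB97X-D/6-311+G(d,p)//B3LYP-D3(BJ)/def2-SVP in the gas phase.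

What remains is the distance of each single-point barrier from the barrier at the level of the geometries, in the same order. To begin with, going from B3LYP-D3(BJ)/def2-SVP to PBE0-D3(BJ)/def2-TZVP//B3LYP-D3(BJ)/def2-SVP, in electronic energy in the gas phase, raises the barrier, counted from the separated molecules, by 1.8 kcal/mol. For the second single point, going from B3LYP-D3(BJ)/def2-SVP to ωB97M-V/def2-TZVP//B3LYP-D3(BJ)/def2-SVP, in electronic energy in the gas phase, raises the barrier, counted from the separated molecules, by 8.1 kcal/mol. For the third, going from B3LYP-D3(BJ)/def2-SVP to ωB97X-D/def2-SVP//B3LYP-D3(BJ)/def2-SVP, in electronic energy in the gas phase, raises the barrier, counted from the separated molecules, by 4.1 kcal/mol. For the fourth, going from B3LYP-D3(BJ)/def2-SVP to ωB97X-D/6-311+G(d,p)//B3LYP-D3(BJ)/def2-SVP, in electronic energy in the gas phase, raises the barrier, counted from the separated molecules, by 6.5 kcal/mol.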